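A: Two bonds decide `FC(F)[C@@H:6]([CH2:9][CH:5]=[CH2:7])[CH:1]=[CH2:2]>>FC(F)/[CH:6]=[CH:1]/[CH2:2][CH2:7][CH:5]=[CH2:9]`: C7-C2 forms and C9-C6 breaks.

B: What links those four atoms in the reactant?

A: C6 carries a vinyl group, C1 and C2, and also the allyl group that begins at C9, so the six carbons C2, C1, C6, C9, C5 and C7 make one open chain with a double bond at each end.

B: So the two ends of that chain join and the single bond in its middle is lost?

A: Yes, and the double bonds have to shift. C5-C9 rises to a double bond and C6-C1 rises to a double bond, while C7-C5 drops to a single bond and C1-C2 drops to a single bond.

B: Where does that leave the difluoromethyl group?

A: It stays on C6. In the reactant C6 is the one stereocentre, bonded to hydrogen, the difluoromethyl carbon, C1 and C9. In the product C6 is a carbon of the new double bond, so the stereocentre is gone, and that double bond is drawn trans.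

B: And the other end of the product?

A: C2 and C7, both methylene ends in the reactant, are now the two linked methylene groups inside the chain. C9, a methylene group inside the chain of the reactant, is now the terminal methylene group on C5. Neither structure holds a ring as drawn.

B: Then where does a ring enter?

A: At the saddle point the reacting atoms form a ring of six atoms, and its shape is a boat.

B: How high is that saddle point?

A: Energies are electronic, at B3LYP-D3(BJ)/def2-SVP; the barrier is counted from the minimum at the reactant end of the path; each number in a solvent rests on single points at the gas-phase geometries and is set against the gas phase; 0.5 kcal/mol or less counts as about the same.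

B: The calculation gives a barrier of 39.0 kcal/mol in the gas phase.

A: Acetonitrile lowers the barrier by 0.2 kcal/mol in the conductor-like model and lowers it by 0.5 kcal/mol in SMD: both count as about the same as in the gas phase.

B: Toluene lowers the barrier by 0.1 kcal/mol in the conductor-like model and lowers it by 0.4 kcal/mol in SMD: both count as about the same as in the gas phase.

A: Between the two solvents in the conductor-like model the barrier differs by 0.1 kcal/mol, which counts as about the same.

B: The charges are IAO charges.

A: The labelled atoms are the six chain carbons C2, C1, C6, C9, C5 and C7 as drawn: C7-C2 forms, C9-C6 breaks, C5-C9 and C6-C1 rise to double bonds, and C7-C5 and C1-C2 drop to single bonds.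

B: At the transition state the labelled atoms bear about as much charge, signs aside, as at the reactant end of the path.

A: In every 100 steps computed alike whose labelled atoms bear about as much charge, signs aside, at the transition state, acetonitrile in the conductor-like model lowers the barrier in 55, raises it in 12 and leaves it about the same in 33: this step belongs to the 33 with about the same barrier; in SMD acetonitrile leaves this step's barrier about the same. With the geometries unchanged, a better level, ωB97M-V/def2-TZVP, gives this step a gas-phase barrier of 46.5 kcal/mol.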